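`CC(C)(C)[N:9]=[N+:8]=[N-:3].C[C:5]#[C:2]Br>>CC(C)(C)[n:9]1[n:8][n:3][c:2](Br)[c:5]1C`

`COc1ccccc1[N:9]=[N+:8]=[N-:3].C[C:5]#[C:2]Br>>COc1ccccc1-[n:9]1[n:8][n:3][c:2](Br)[c:5]1C`

One class holds both reactions shown: taken from left to right as drawn, either one is a 1,3-dipolar cycloaddition of an azide to an alkyne.

One group separates the tert-butyl member from the 2-methoxyphenyl member: the substituent on N9 of the azide. The left-hand side of each reaction holds two separate molecules: that azide, with its nitrogen chain N9, N8, N3, and the same alkyne, whose triple bond C5-C2 carries a methyl group on C5 and a bromine atom on C2. The right-hand side of each holds one molecule, with a ring of five atoms made up of N9, N8, N3, C2 and C5. Two bonds form in both members, N9-C5 and N3-C2, and neither has a counterpart on the left-hand side. No two atoms joined on the left-hand side are parted on the right-hand side. What is gone is the triple bond: C5 and C2 stand joined by a double bond within the ring. Gone too are the formal charges of the azide, plus on N8 and minus on N3. The changed group stands directly on N9, an atom that gains a new bond, on the left-hand side and on the right-hand side alike. The tert-butyl group is bound to N9 through its central carbon, the 2-methoxyphenyl group through a ring carbon. The methoxy group of the 2-methoxyphenyl member stands on the ring carbon adjacent to the one bonded to N9.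

At neither level is a structure relaxed again: reactants and products stand as optimised at B3LYP-D3(BJ)/def2-SVP; the four reaction energies are electronic energies, computed for the gas phase; for both members the reaction energy is taken between the separate, relaxed molecules of the two sides, right-hand side less left-hand side; a difference of 1.0 kcal/mol or less is too close to call; above that, the lower reaction energy is the more negative or less positive one.

At B3LYP-D3(BJ)/def2-SVP the tert-butyl member shows a reaction energy of -73.6 kcal/mol, the 2-methoxyphenyl member one of -73.4 kcal/mol: too close to call, the difference being 0.2 kcal/mol.

The reaction energies at ωB97M-V/def2-TZVP are -74.9 kcal/mol (the tert-butyl member) and -76.5 kcal/mol (the 2-methoxyphenyl member); the 2-methoxyphenyl member's reaction energy is the lower of the two, by 1.6 kcal/mol.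

Run the 2-methoxyphenyl member's reaction forwards and the tert-butyl member's backwards, on paper: the energy of that exchange is the 2-methoxyphenyl member's reaction energy less the tert-butyl member's.

The shifts from B3LYP-D3(BJ)/def2-SVP to ωB97M-V/def2-TZVP are -1.3 kcal/mol (the tert-butyl member) and -3.1 kcal/mol (the 2-methoxyphenyl member); the difference was +0.2 kcal/mol and becomes -1.6 kcal/mol: a change of 1.8 kcal/mol.

For this class the count runs over 420 pairs, which draw on 327 reactions: signs aside, the median is 0.6 kcal/mol for a reaction energy's shift and 0.4 kcal/mol for a difference's change, and 0.8 kcal/mol bounds the change in eight pairs out of ten; a lower member is named at B3LYP-D3(BJ)/def2-SVP in 264 pairs; at ωB97M-V/def2-TZVP that member stays lower in 237, gives way in none, and the call is too close in 27; this pair was itself counted.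

On a further pair from this class, no correction is applied: the difference at B3LYP-D3(BJ)/def2-SVP is taken over at ωB97M-V/def2-TZVP, and eight times out of ten that misses by 0.8 kcal/mol or less; in 237 of the 264 ranked pairs the lower member stays the same; single reaction energies are shifted more, but less than twice as much: 0.6 kcal/mol against 0.4 kcal/mol in the median; the accuracy of either level is not what these counts test.

This pair: a change of 1.8 kcal/mol in the difference, outside the 0.8 kcal/mol that covers eight pairs in ten; at B3LYP-D3(BJ)/def2-SVP no lower member can be named, while at ωB97M-V/def2-TZVP the 2-methoxyphenyl member lies lower.

How often such an estimate holds was counted on some computed cases of the class; for further cases it may hold less often.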